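I start from the drawing: `CN(C)C(=O)c1c[cH:11][cH:6][cH:10][c:8]1[O:1][CH2:2][CH:9]=[CH2:4]>>CN(C)C(=O)C1=C[CH:11]=[CH:6][C@@H:10]([CH2:4][CH:9]=[CH2:2])[C:8]1=[O:1]`. O1 sits on ring carbon C8 and carries the allyl chain, with C2 as the methylene on oxygen, then C9, then the terminal C4. C8 has two ring neighbours. One bears the dimethylamide group. The other is C10, which bears a hydrogen. In the product C10 holds that hydrogen and the chain as well.

So C10-C4 forms and O1-C2 breaks. The chain ends up attached through its other end. C8-O1 rises to a double bond, C2-C9 rises to a double bond, and C9-C4 drops to a single bond. The step drawn here, read from left to right, is a Claisen-type [3,3]-sigmatropic rearrangement of an allyl vinyl or allyl aryl ether, sulfide or amine.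

At the saddle point six of the eight labelled atoms form a ring, a boat, and C6-C11 stands outside that ring. I take the saddle point and the minima on both sides from B3LYP-D3(BJ)/def2-SVP. Every other level is a single point on those structures. What is open? How high is the barrier, what is the reaction energy, and how far do these numbers differ from level to level?

The setting, unless another is named: electronic energy, B3LYP-D3(BJ)/def2-SVP, the gas phase, with a barrier measured from the reactant at its lowest located minimum. The climb comes out as a 35.2 kcal/mol barrier in electronic energy above the reactant at its lowest located minimum at B3LYP-D3(BJ)/def2-SVP in the gas phase. The way to the product carries a 10.8 kcal/mol reaction energy in electronic energy between the reactant and the product, each at its lowest located minimum at B3LYP-D3(BJ)/def2-SVP in the gas phase.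

Now the single points. I go one functional at a time, and within a functional one basis set at a time.

The next single point brings a 37.4 kcal/mol barrier in electronic energy above the reactant at its lowest located minimum at PBE0-D3(BJ)/def2-TZVP//B3LYP-D3(BJ)/def2-SVP in the gas phase. For the product I note a 9.6 kcal/mol reaction energy in electronic energy between the reactant and the product, each at its lowest located minimum at PBE0-D3(BJ)/def2-TZVP//B3LYP-D3(BJ)/def2-SVP in the gas phase. Set against B3LYP-D3(BJ)/def2-SVP, PBE0-D3(BJ)/def2-TZVP//B3LYP-D3(BJ)/def2-SVP raises the barrier, counted from the reactant at its lowest located minimum, by 2.2 kcal/mol; both barriers are in electronic energy in the gas phase.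

Another functional brings a 44.2 kcal/mol barrier in electronic energy above the reactant at its lowest located minimum at M06-2X/6-31G(d)//B3LYP-D3(BJ)/def2-SVP in the gas phase. The product side carries an 11.7 kcal/mol reaction energy in electronic energy between the reactant and the product, each at its lowest located minimum at M06-2X/6-31G(d)//B3LYP-D3(BJ)/def2-SVP in the gas phase. Set against B3LYP-D3(BJ)/def2-SVP, M06-2X/6-31G(d)//B3LYP-D3(BJ)/def2-SVP raises the barrier, counted from the reactant at its lowest located minimum, by 9.0 kcal/mol; both barriers are in electronic energy in the gas phase.

Three basis sets remain, all under one functional. I begin with the split-valence set, which gives a 44.1 kcal/mol barrier in electronic energy above the reactant at its lowest located minimum at ωB97X-D/def2-SVP//B3LYP-D3(BJ)/def2-SVP in the gas phase. Its product entry is a 9.7 kcal/mol reaction energy in electronic energy between the reactant and the product, each at its lowest located minimum at ωB97X-D/def2-SVP//B3LYP-D3(BJ)/def2-SVP in the gas phase. Set against B3LYP-D3(BJ)/def2-SVP, ωB97X-D/def2-SVP//B3LYP-D3(BJ)/def2-SVP raises the barrier, counted from the reactant at its lowest located minimum, by 8.9 kcal/mol; both barriers are in electronic energy in the gas phase.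

The Pople set comes next, with a 40.4 kcal/mol barrier in electronic energy above the reactant at its lowest located minimum at ωB97X-D/6-311+G(d,p)//B3LYP-D3(BJ)/def2-SVP in the gas phase. For the same step I write down a 7.2 kcal/mol reaction energy in electronic energy between the reactant and the product, each at its lowest located minimum at ωB97X-D/6-311+G(d,p)//B3LYP-D3(BJ)/def2-SVP in the gas phase. Set against B3LYP-D3(BJ)/def2-SVP, ωB97X-D/6-311+G(d,p)//B3LYP-D3(BJ)/def2-SVP raises the barrier, counted from the reactant at its lowest located minimum, by 5.2 kcal/mol; both barriers are in electronic energy in the gas phase.

The triple-zeta set closes the series with a 41.9 kcal/mol barrier in electronic energy above the reactant at its lowest located minimum at ωB97X-D/def2-TZVP//B3LYP-D3(BJ)/def2-SVP in the gas phase. The product entry is an 8.6 kcal/mol reaction energy in electronic energy between the reactant and the product, each at its lowest located minimum at ωB97X-D/def2-TZVP//B3LYP-D3(BJ)/def2-SVP in the gas phase. Set against B3LYP-D3(BJ)/def2-SVP, ωB97X-D/def2-TZVP//B3LYP-D3(BJ)/def2-SVP raises the barrier, counted from the reactant at its lowest located minimum, by 6.7 kcal/mol; both barriers are in electronic energy in the gas phase.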